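A ketone carbon carrying a methyl-substituted benzene ring and a methylene carbon carrying silicon stand side by side in the reactant of `Cc1cccc([C:8](=[O:4])[CH2:1][SiH:5](C)C)c1>>Cc1cccc([C:8]([O:4][SiH:5](C)C)=[CH2:1])c1`. As drawn, from left to right, this step is a 1,3-shift of a silyl group from carbon to oxygen.

What does each reacting atom bear in the reactant? C8 is the ketone carbon: it holds O4 by a double bond, and it also carries the benzene ring and C1. The ring has its methyl group meta to C8. C1 is a methylene carbon with two hydrogens, bonded to C8 and to Si5. Si5 carries two methyl groups and one hydrogen in addition to C1. O4 is bonded to C8 alone.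

Across which atoms does the silyl group shift? Si5 starts on C1, and O4 lies two bonds away from C1, through C8. The chain C1, C8, O4 is the whole path of the shift, and Si5 carries its two methyl groups and its hydrogen along.

Which bonds change? The Si5-C1 bond breaks and the Si5-O4 bond forms. C1-C8 rises to a double bond, and C8-O4 drops to a single bond. The benzene ring, its methyl group and the two hydrogens on C1 keep their bonds as drawn.

What is new in the product, `[CH2:1]=[C:8]([O:4][SiH:5](C)C)c1cccc(C)c1`? C1 is now a methylene end, double-bonded to C8, and O4 bridges C8 and Si5. The two structures are isomers, and no atom on either side carries a formal charge.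

Counted from the reactant at its lowest located minimum: electronic energies, gas phase, geometries from B3LYP-D3(BJ)/def2-SVP throughout. This step's barrier is 29.6 kcal/mol at M06-2X/def2-TZVP and 28.9 kcal/mol at ωB97M-V/def2-TZVP: it moves by -0.7 kcal/mol. For that change the class's median is -0.6 kcal/mol over 83 steps computed alike; eight of ten lie between -0.9 kcal/mol and -0.4 kcal/mol; this step lies inside that span. For a next step of this class computed alike: add the class's median to the barrier at M06-2X/def2-TZVP and allow for 0.3 kcal/mol: in eight of ten or more of these steps the sum lay that near the barrier at ωB97M-V/def2-TZVP. For this step the sum is 29.0 kcal/mol and the barrier at ωB97M-V/def2-TZVP 28.9 kcal/mol: 0.1 kcal/mol apart, within the allowance; with nothing added the two barriers lie 0.7 kcal/mol apart; this step is itself among the 83 steps counted.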